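`COB(OC)[C@@H]1C[C@@:8]2(C)[N:5]=[N:9][C@@H:4]1[N:7]=[N:2]2`

C8-N2 and N7-C4 are the two bonds that have to be broken, and no bond has to be made between atoms not yet joined, in this reaction as drawn: `COB(OC)[C@@H]1C[C@@:8]2(C)[N:5]=[N:9][C@@H:4]1[N:7]=[N:2]2>>COB(OC)[C@@H]1C[C:8](C)=[N:5][N:9]=[CH:4]1.[N:7]#[N:2]`. As drawn, from left to right, this step is a retro-Diels-Alder loss of dinitrogen from the bridged adduct of an azine and an alkene or allene. The reactant is a bicyclic compound with two bridgehead carbons, C8 and C4, linked by three bridges of two atoms each. One bridge is N5 and N9, joined by a double bond, with N5 on C8 and N9 on C4. The second is N2 and N7, also joined by a double bond, with N2 on C8 and N7 on C4. The third is a pair of carbons: a methylene group on C8 and, on C4, a ring carbon bearing one hydrogen and a boron atom with two methoxy groups. Beyond its three ring bonds, C8 carries a methyl group and C4 carries a hydrogen. Breaking C8-N2 and N7-C4 releases dinitrogen, in which N2-N7 is a triple bond. The remaining molecule is a single six-membered ring. In it C8-N5 rises to a double bond, C4-N9 rises to a double bond, and N9-N5 drops to a single bond. C8 now bears the methyl group and the methylene carbon, and C4 bears its hydrogen and the boron-bearing carbon. Both barriers start from the reactant at its lowest located minimum; B3LYP-D3(BJ)/def2-SVP, gas phase, is the level of geometries, harmonic frequencies and energies alike; in this class one molecule passes through the saddle point. Zero-point energy is what a molecule's vibrations keep at absolute zero; a barrier takes in its change from starting point to saddle point. On this step a correction of -1.9 kcal/mol links the electronic barrier, 10.2 kcal/mol, to the barrier with zero-point energy, 8.3 kcal/mol. Four in five of 562 counted steps of the class show a correction from -2.0 kcal/mol to -1.7 kcal/mol, median -1.9 kcal/mol; this step's correction lies inside that range. An estimate for a further step of the class: its electronic barrier with 1.9 kcal/mol taken off, give or take 0.2 kcal/mol; at least four counted steps in five bear that out. 10.2 kcal/mol less 1.9 kcal/mol leaves 8.3 kcal/mol; computed: 8.3 kcal/mol; the gap, 0.0 kcal/mol, lies inside the margin.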